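In `C/[C:8](N)=[N:3]\[CH:5](N)[NH:2]C>>C[C:8](N)(/[N:3]=[CH:5]/N)[NH:2]C`, the groups at the reacting atoms can be read off the drawing: C8 carries a methyl group and an amino group, and C5 carries a hydrogen, an amino group and the methylamino nitrogen N2. In this step, as in every member of its class, a carbon-nitrogen bond forms, a carbon-nitrogen bond breaks, a carbon-nitrogen single bond becomes a double bond and a carbon-nitrogen double bond becomes a single bond; the members are steps that start from one molecule, all from a public data set and recomputed here. In the steps of one class the same bonds change and the same ones share an atom; the members have at most 10 non-hydrogen atoms. The reactant is one open-chain molecule in which N3 stands between two carbons, joined to C8 by a double bond and to C5 by a single bond. Counting N3, C5 bears three nitrogens and C8 bears two. N2 bears a hydrogen and a methyl group beside its bond to C5, and N3 bears no hydrogen. The methylamino nitrogen N2 is the group that changes carbon: N2-C8 forms and C5-N2 breaks. In the same step C8-N3 drops to a single bond and C5-N3 rises to a double bond. At the saddle point the reacting atoms N2, C5, N3 and C8 form a ring of four atoms. In the product C8 bears four substituents, three of them nitrogens, C5 bears two nitrogens and a hydrogen, and N2 is an amine nitrogen on C8. Geometries from B3LYP-D3(BJ)/def2-SVP; on them electronic energies in the gas phase, barriers from the minimum at the reactant end of the path. From B3LYP/def2-SVP to B3LYP-D3(BJ)/def2-SVP this step's barrier goes from 49.8 kcal/mol to 48.6 kcal/mol: by -1.2 kcal/mol. That move has a median of -0.7 kcal/mol in its class (116 steps computed alike) and runs from -2.3 kcal/mol to 0.0 kcal/mol in eight of ten: this step lies inside that span. The class's median move, -0.7 kcal/mol, is smaller than the allowance, so it is the allowance that counts; for a next step of this class computed alike, add the class's median to its barrier at B3LYP/def2-SVP and allow 1.6 kcal/mol either way for the barrier at B3LYP-D3(BJ)/def2-SVP: the sum lay that near in eight of ten or more of the steps counted. If nothing is added, this step's barrier at B3LYP/def2-SVP is 1.2 kcal/mol off the one at B3LYP-D3(BJ)/def2-SVP; with the median added the sum reads 49.1 kcal/mol and misses by 0.5 kcal/mol: within the allowance. This step is itself among the 116 steps counted.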